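How far does the barrier of this step differ from one level of theory to another?

Let us look at the groups on the drawing, `CC(C)(C)[C@H:8]1[C:5](=O)[CH:2]=[C:4]1Cl>>CC(C)(C)/[CH:8]=[C:4](\Cl)[CH:2]=[C:5]=O`. C8 carries a tert-butyl group and one hydrogen. In the four-membered ring of the reactant it is bonded to the carbonyl carbon C5 on one side and to C4 on the other. C4 bears the chlorine, and C2, between C4 and C5, bears one hydrogen. So the tert-butyl group and the chlorine sit on the two ring atoms joined by C4-C8, and the carbonyl group sits on the bond that breaks, C5-C8. The right-hand side shows an open chain: C4-C8 rises to a double bond, C2-C4 drops to a single bond, and C5-C2 rises to a double bond.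

The step drawn here, read from left to right, is an electrocyclic ring opening of a cyclobutenone to a vinylketene.

The saddle point and the minima on both sides were optimised at B3LYP-D3(BJ)/def2-SVP, and each of the other levels is a single point on those structures. Unless something else is named, an energy here is an electronic energy at B3LYP-D3(BJ)/def2-SVP in the gas phase and a barrier is counted from the reactant at its lowest located minimum.

Two things are open. What does going to each other level do to the barrier? And what value does the barrier take at each?

Begin with the level that changes the basis set alone. Going from B3LYP-D3(BJ)/def2-SVP to B3LYP-D3(BJ)/6-31G(d)//B3LYP-D3(BJ)/def2-SVP, in electronic energy in the gas phase, moves the barrier, counted from the reactant at its lowest located minimum, by 0.2 kcal/mol: the two values count as about the same.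

Now keep that basis set and bring in a second functional. Going from B3LYP-D3(BJ)/def2-SVP to M06-2X/6-31G(d)//B3LYP-D3(BJ)/def2-SVP, in electronic energy in the gas phase, raises the barrier, counted from the reactant at its lowest located minimum, by 4.5 kcal/mol.

Keep this second functional and change the basis set. Going from B3LYP-D3(BJ)/def2-SVP to M06-2X/def2-TZVP//B3LYP-D3(BJ)/def2-SVP, in electronic energy in the gas phase, raises the barrier, counted from the reactant at its lowest located minimum, by 2.8 kcal/mol.

A third functional comes next, on the basis set of the geometry's own level. Going from B3LYP-D3(BJ)/def2-SVP to PBE0-D3(BJ)/def2-SVP//B3LYP-D3(BJ)/def2-SVP, in electronic energy in the gas phase, raises the barrier, counted from the reactant at its lowest located minimum, by 3.0 kcal/mol.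

The series closes with a fourth functional. Going from B3LYP-D3(BJ)/def2-SVP to ωB97M-V/def2-TZVP//B3LYP-D3(BJ)/def2-SVP, in electronic energy in the gas phase, raises the barrier, counted from the reactant at its lowest located minimum, by 3.6 kcal/mol.

Now for the barriers themselves. In that same order, with the geometry's own level at the head, the barrier in electronic energy above the reactant at its lowest located minimum in the gas phase, always with the saddle point and the minima on both sides as optimised at B3LYP-D3(BJ)/def2-SVP, comes to 24.3 kcal/mol at B3LYP-D3(BJ)/def2-SVP, 24.5 kcal/mol at B3LYP-D3(BJ)/6-31G(d), 28.8 kcal/mol at M06-2X/6-31G(d), 27.1 kcal/mol at M06-2X/def2-TZVP, 27.3 kcal/mol at PBE0-D3(BJ)/def2-SVP and 27.9 kcal/mol at ωB97M-V/def2-TZVP.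

And the energy between the two ends of the path? At the head of the same order stands a reaction energy of 0.1 kcal/mol at B3LYP-D3(BJ)/def2-SVP in the gas phase, in electronic energy, between the reactant and the product, each at its lowest located minimum. Then comes a reaction energy of 2.1 kcal/mol at B3LYP-D3(BJ)/6-31G(d)//B3LYP-D3(BJ)/def2-SVP in the gas phase, in electronic energy, between the reactant and the product, each at its lowest located minimum. Next stands a reaction energy of 4.1 kcal/mol at M06-2X/6-31G(d)//B3LYP-D3(BJ)/def2-SVP in the gas phase, in electronic energy, between the reactant and the product, each at its lowest located minimum, and then a reaction energy of 0.6 kcal/mol at M06-2X/def2-TZVP//B3LYP-D3(BJ)/def2-SVP in the gas phase, in electronic energy, between the reactant and the product, each at its lowest located minimum. The series closes with a reaction energy of 5.1 kcal/mol at PBE0-D3(BJ)/def2-SVP//B3LYP-D3(BJ)/def2-SVP in the gas phase, in electronic energy, between the reactant and the product, each at its lowest located minimum and then a reaction energy of 2.7 kcal/mol at ωB97M-V/def2-TZVP//B3LYP-D3(BJ)/def2-SVP in the gas phase, in electronic energy, between the reactant and the product, each at its lowest located minimum.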